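Let us look at the groups around the reacting atoms in `CO[C:4](=O)[C@:1]1(C)[CH:5]=[CH:9][C:3](C2OCCO2)=[CH:8]1>>CO[C:4](=O)[C@@H:8]1[C:1](C)=[CH:5][CH:9]=[C:3]1C1OCCO1`. We have a five-membered carbon ring, and on the left C1 is its one saturated carbon. C1 carries a methyl group and the ester group, bonded through the carbonyl carbon C4. Beside C1 stands C8, a ring carbon with one hydrogen, drawn double to C3, and C3 carries the dioxolane ring. On the other side of C1, C5 is drawn double to C9. On the right, C4 is bonded to C8, and C1 keeps its methyl group as a carbon of a ring double bond.

As drawn, from left to right, this step is a [1,5]-sigmatropic shift of an acyl group around a cyclopentadiene ring.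

So C4-C8 forms and C4-C1 breaks. C1-C5 rises to a double bond, C3-C9 rises to a double bond, C8-C3 drops to a single bond and C9-C5 drops to a single bond.

What should this cost? The forecaster reasoned that a low-lying carbonyl antibond on the ester carbon would accept electron density from the ring at the transition state. It reasoned that the methyl group on C1 would help by stabilising positive character there. Both effects should ease the climb. The forecaster argued that two trisubstituted ring double bonds would replace one. It also reasoned that the quaternary centre would be relieved, so the product should lie somewhat below the reactant.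

Now we fix our terms: barriers are counted from the reactant at its lowest located minimum; unless something else is named they are given in electronic energy, in the gas phase, at ωB97M-V/def2-TZVP//B3LYP-D3(BJ)/def2-SVP. For this saddle point the calculation finds a barrier of 30.7 kcal/mol in electronic energy above the reactant at its lowest located minimum at ωB97M-V/def2-TZVP//B3LYP-D3(BJ)/def2-SVP in the gas phase. As to the climb, the blind forecast of 25.0 kcal/mol for the barrier in electronic energy above the reactant at its lowest located minimum at ωB97M-V/def2-TZVP//B3LYP-D3(BJ)/def2-SVP in the gas phase was 5.7 kcal/mol too low.

We can now change the kind of energy. Zero-point energy is the energy of vibration that a molecule retains at absolute zero. Counting it in, we have a barrier of 29.2 kcal/mol in electronic energy with zero-point energy above the reactant at its lowest located minimum at ωB97M-V/def2-TZVP//B3LYP-D3(BJ)/def2-SVP in the gas phase. The next kind brings a barrier of 29.1 kcal/mol in enthalpy above the reactant at its lowest located minimum at ωB97M-V/def2-TZVP//B3LYP-D3(BJ)/def2-SVP in the gas phase. Then comes a barrier of 29.8 kcal/mol in free energy (harmonic, 1 atm) above the reactant at its lowest located minimum at ωB97M-V/def2-TZVP//B3LYP-D3(BJ)/def2-SVP in the gas phase. Turning to the low modes, we reach a barrier of 29.4 kcal/mol in free energy (low modes after Grimme, 1 atm) above the reactant at its lowest located minimum at ωB97M-V/def2-TZVP//B3LYP-D3(BJ)/def2-SVP in the gas phase. The standard state comes last, with a barrier of 29.8 kcal/mol in free energy (harmonic, 1 M) above the reactant at its lowest located minimum at ωB97M-V/def2-TZVP//B3LYP-D3(BJ)/def2-SVP in the gas phase and a barrier of 29.4 kcal/mol in free energy (low modes after Grimme, 1 M) above the reactant at its lowest located minimum at ωB97M-V/def2-TZVP//B3LYP-D3(BJ)/def2-SVP in the gas phase.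

Next we keep the geometries and vary the level: with the saddle point and the minima on both sides kept as optimised at B3LYP-D3(BJ)/def2-SVP, the barrier in electronic energy above the reactant at its lowest located minimum in the gas phase comes to 27.9 kcal/mol at B3LYP-D3(BJ)/def2-SVP, 29.1 kcal/mol at M06-2X/6-31G(d), 26.8 kcal/mol at PBE0-D3(BJ)/def2-TZVP, 30.3 kcal/mol at ωB97X-D/6-311+G(d,p) and 30.7 kcal/mol at ωB97M-V/def2-TZVP. Taking two of these in turn, set against B3LYP-D3(BJ)/def2-SVP, M06-2X/6-31G(d)//B3LYP-D3(BJ)/def2-SVP raises the barrier, counted from the reactant at its lowest located minimum, by 1.2 kcal/mol, both in electronic energy in the gas phase. Likewise, set against B3LYP-D3(BJ)/def2-SVP, ωB97X-D/6-311+G(d,p)//B3LYP-D3(BJ)/def2-SVP raises the barrier, counted from the reactant at its lowest located minimum, by 2.4 kcal/mol, both in electronic energy in the gas phase.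

Where does the step lead? It closes with a reaction energy in electronic energy between the minima at the two ends of the path at ωB97M-V/def2-TZVP//B3LYP-D3(BJ)/def2-SVP in the gas phase that comes to -5.1 kcal/mol. We also note a reaction energy in electronic energy between the separate, relaxed molecules of the two sides at ωB97M-V/def2-TZVP//B3LYP-D3(BJ)/def2-SVP in the gas phase that comes to -5.1 kcal/mol. The board also carries a reaction energy in electronic energy between the minima at the two ends of the path at B3LYP-D3(BJ)/def2-SVP in the gas phase that comes to -7.3 kcal/mol. The blind forecast of -3.0 kcal/mol for the reaction energy in electronic energy between the separate, relaxed molecules of the two sides at ωB97M-V/def2-TZVP//B3LYP-D3(BJ)/def2-SVP in the gas phase was 2.1 kcal/mol too high.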